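How high is the barrier of this step in two kinds of calculation, and what do I allow for on a next step of its class?

Start from the drawing, where every reacting heavy atom carries its label: `O[CH:2]=[O:5].CC(C[CH3:7])NN>>CC(C[CH2:7][CH:2](O)[OH:5])NN`. By its class are meant the steps of two public data sets, computed anew, that share its pattern of bonds formed, broken and changed in order between the same elements.

Take the groups at the reacting atoms one at a time. One molecule is formic acid, `[O:5]=[CH:2]O`. Its carbon, C2, bears a hydrogen, a hydroxyl group and the doubly bound oxygen O5. That hydroxyl group carries no label and stays on C2 in the product. The other molecule is sec-butylhydrazine, `[CH3:7]CC(C)NN`. Its reacting carbon, C7, is the methyl carbon at the end of the ethyl arm. C7 bears three hydrogens, one of which is H7, and its one carbon neighbour is a methylene carbon. Next along the chain stands the carbon that carries a methyl group and the hydrazine group, two nitrogens joined in a row. None of the atoms of that group is labelled as reacting.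

Now the bonds. Two bonds form, one breaks, and one changes in order, all in the same step. C7-H7 breaks, and H7 passes from C7 to O5, where the new O5-H7 bond forms. The new C2-C7 bond joins the formic acid carbon to the end of the chain. C2-O5 drops to a single bond. At the saddle point, C2, O5, H7 and C7 form a ring of four atoms.

The product, `CC(C[CH2:7][CH:2](O)[OH:5])NN`, is a geminal diol. C2 now bears two hydroxyl groups, its hydrogen and C7, and C7 has become a methylene carbon.

Counted from the separated molecules: electronic energies, gas phase, geometries from B3LYP-D3(BJ)/def2-SVP throughout. At B3LYP/def2-SVP this step's barrier is 73.4 kcal/mol, at B3LYP-D3(BJ)/def2-SVP 66.8 kcal/mol: a move by -6.6 kcal/mol. In its class, 89 steps computed alike, the same change comes to -4.8 kcal/mol in the median and to between -6.6 kcal/mol and -3.8 kcal/mol in eight of ten: this step lies at the lower edge of that span. What to allow for on a next step of this class computed alike: 1.8 kcal/mol around the barrier at B3LYP/def2-SVP with the class's median added, as in eight of ten or more of these steps. For this step too the sum came within the allowance: 68.6 kcal/mol, 1.8 kcal/mol from its barrier at B3LYP-D3(BJ)/def2-SVP; taken as it is, the barrier at B3LYP/def2-SVP misses that at B3LYP-D3(BJ)/def2-SVP by 6.6 kcal/mol; this step is itself among the 89 steps counted.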